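`C/[C:5](O)=[N:8]\[C:3](O)=[CH2:7]`

The bonds to be made and changed are C5-C7, C3-C7, C3-N8 and C5-N8, in the step `C/[C:5](O)=[N:8]\[C:3](O)=[CH2:7]>>C[C:5]1(O)[N:8]=[C:3](O)[CH2:7]1`. The bonds that change in this step: a carbon-carbon bond forms, a carbon-nitrogen single bond becomes a double bond, a carbon-carbon double bond becomes a single bond and a carbon-nitrogen double bond becomes a single bond; the members of its class, steps that start from one molecule, drawn from a public data set and recomputed here, share this pattern. Membership goes by the changing bonds and by which of them share an atom, not by what else the molecule bears; the largest member has 10 non-hydrogen atoms.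

The reactant is a single open-chain molecule whose backbone runs C5, N8, C3, C7, with two double bonds separated by the single bond C3-N8. C5 carries a methyl group and a hydroxyl group and is doubly bonded to N8. N8 carries no hydrogen and stands between C5 and C3. C3 carries the second hydroxyl group and is doubly bonded to C7, and C7 is a methylene end with two hydrogens. The two ends of this backbone, C5 and C7, are the atoms that become joined: C5-C7 forms. In the same step C3-C7 drops to a single bond, C5-N8 drops to a single bond, and C3-N8 rises to a double bond. The product is a ring of four atoms closed by the new C5-C7 bond, in which C5 is a saturated ring carbon bearing the methyl and hydroxyl groups, C7 is a ring methylene, and C3 bears its hydroxyl group and the double bond to N8.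

On geometries from B3LYP-D3(BJ)/def2-SVP throughout: electronic energies in the gas phase, with barriers from the minimum at the reactant end of the path. At B3LYP/def2-SVP this step's barrier is 34.7 kcal/mol, at B3LYP-D3(BJ)/def2-SVP 34.6 kcal/mol: a move by -0.1 kcal/mol. The 289 steps of its class computed alike show -0.3 kcal/mol in the median for that change, eight of ten between -0.8 kcal/mol and +0.1 kcal/mol: this step lies inside that span. In the median the class hardly moves, by -0.3 kcal/mol: what matters is the allowance; what carries over to a next step computed alike is the barrier at B3LYP/def2-SVP plus the class's median, with an allowance of 0.5 kcal/mol, as an estimate of the barrier at B3LYP-D3(BJ)/def2-SVP: the sum lay that near in eight of ten or more of the steps counted. For this step the sum of 34.7 kcal/mol and the median is 34.4 kcal/mol; the barrier at B3LYP-D3(BJ)/def2-SVP is 34.6 kcal/mol, 0.2 kcal/mol away, within the allowance; without the median the distance is 0.1 kcal/mol; for this one step adding the median widens the miss. The 289 steps counted include this step.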